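What exactly is "the barrier" of the step `C/[CH:11]=[CH:1]/[CH2:13][O:9][c:10]1[cH:4][cH:7][c:3](C2CC2)[cH:6][cH:12]1>>C[C@H:11]([CH:1]=[CH2:13])[C@H:4]1[C:10](=[O:9])[CH:12]=[CH:6][C:3](C2CC2)=[CH:7]1`, when one saddle point can be quoted as several numbers?

Start with the bonds: C4-C11 forms and O9-C13 breaks. O9 joins the ring carbon C10 to the chain carbon C13, and C4 is a ring neighbour of C10. C11 bears the methyl group and is joined by the double bond of the chain to C1, which is bonded to C13. As drawn, C10-O9 rises to a double bond and C13-C1 rises to a double bond. C1-C11 drops to a single bond, and so does C4-C10.

The step drawn here, read from left to right, is a Claisen-type [3,3]-sigmatropic rearrangement of an allyl vinyl or allyl aryl ether, sulfide or amine.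

In the calculation the transition state is a chair, with six atoms in its ring.

So how high does that saddle point lie? How does its number move from one kind of energy to the next? From which point on the path is it counted? And where does the step lead?

Unless the sentence names something else, read every energy as electronic energy at ωB97M-V/def2-TZVP on geometries from B3LYP-D3(BJ)/def2-SVP in the gas phase and every barrier as measured from the reactant at its lowest located minimum.

Take the bare electronic energy as the base: here the saddle point carries a 39.5 kcal/mol barrier at ωB97M-V/def2-TZVP//B3LYP-D3(BJ)/def2-SVP in the gas phase, in electronic energy, above the reactant at its lowest located minimum.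

Zero-point energy is the vibrational energy that a molecule keeps even in its lowest vibrational state.

With that term included, the saddle point carries a 37.8 kcal/mol barrier at ωB97M-V/def2-TZVP//B3LYP-D3(BJ)/def2-SVP in the gas phase, in electronic energy with zero-point energy, above the reactant at its lowest located minimum.

Enthalpy is the next kind, and for it the calculation has a 37.5 kcal/mol barrier at ωB97M-V/def2-TZVP//B3LYP-D3(BJ)/def2-SVP in the gas phase, in enthalpy, above the reactant at its lowest located minimum.

Free energy in the harmonic treatment comes next, with a 39.4 kcal/mol barrier at ωB97M-V/def2-TZVP//B3LYP-D3(BJ)/def2-SVP in the gas phase, in free energy (harmonic, 1 atm), above the reactant at its lowest located minimum.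

Put beside the electronic value, going from electronic energy to free energy (harmonic, 1 atm) at B3LYP-D3(BJ)/def2-SVP in the gas phase moves the barrier, counted from the reactant at its lowest located minimum, by 0.1 kcal/mol: the two values count as about the same.

The treatment of the low modes is the next setting, and it brings a 38.7 kcal/mol barrier at ωB97M-V/def2-TZVP//B3LYP-D3(BJ)/def2-SVP in the gas phase, in free energy (low modes after Grimme, 1 atm), above the reactant at its lowest located minimum.

Here too, going from electronic energy to free energy (low modes after Grimme, 1 atm) at B3LYP-D3(BJ)/def2-SVP in the gas phase moves the barrier, counted from the reactant at its lowest located minimum, by 0.8 kcal/mol: the two values count as about the same.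

The standard state remains. In the harmonic treatment the saddle point then carries a 39.4 kcal/mol barrier at ωB97M-V/def2-TZVP//B3LYP-D3(BJ)/def2-SVP in the gas phase, in free energy (harmonic, 1 M), above the reactant at its lowest located minimum.

With the low modes after Grimme, the value is a 38.7 kcal/mol barrier at ωB97M-V/def2-TZVP//B3LYP-D3(BJ)/def2-SVP in the gas phase, in free energy (low modes after Grimme, 1 M), above the reactant at its lowest located minimum.

Now the starting point of the count. Every figure so far begins at the reactant's lowest minimum. The path has an end point of its own on the reactant side.

Counted from there, the saddle point carries a 39.3 kcal/mol barrier at ωB97M-V/def2-TZVP//B3LYP-D3(BJ)/def2-SVP in the gas phase, in electronic energy, above the minimum at the reactant end of the path.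

That leaves the destination of the step, the product `C=C[C@@H](C)[C@@H]1C=C(C2CC2)C=CC1=O`.

The step has a 12.1 kcal/mol reaction energy at ωB97M-V/def2-TZVP//B3LYP-D3(BJ)/def2-SVP in the gas phase, in electronic energy, between the minima at the two ends of the path.

The geometry method gives a 14.8 kcal/mol reaction energy at B3LYP-D3(BJ)/def2-SVP in the gas phase, in electronic energy, between the minima at the two ends of the path.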